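`C[C@@H:1]1[O:5][O:8][O:6][C@@H:2]1C`

Which groups sit on the reacting atoms? As drawn, C1 and C2 each carry one methyl group and one hydrogen, in this reaction: `C[C@@H:1]1[O:5][O:8][O:6][C@@H:2]1C>>C[CH:1]=[O:5].C/[CH:2]=[O+:6]/[O-:8]`.

As drawn, from left to right, this step is a cycloreversion of a primary ozonide to a carbonyl oxide and a carbonyl compound.

What does the reactant look like? It is a five-membered ring: C1 and C2 are bonded to each other, and a chain of three oxygens, O5, O8 and O6, links C1 to C2, with O8 in the middle.

Which bonds are lost? Two bonds break, C2-C1 and O8-O5, and the ring opens into two fragments.

What do the fragments become? O5-C1 rises to a double bond. That fragment is acetaldehyde, `CC=O`. C2-O6 also rises to a double bond. The second fragment, `C/[CH:2]=[O+:6]/[O-:8]`, ends in O8, with a formal positive charge on O6 and a formal negative charge on O8.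

Every structure stays as optimised in the gas phase; a solvent model changes the energy alone; the level is B3LYP-D3(BJ)/def2-SVP throughout, and the kind of energy is electronic; as its zero a barrier has the reactant at its lowest located minimum. In the gas phase this step's barrier is 15.4 kcal/mol; in a conductor-like polarizable continuum model of acetonitrile it is 11.8 kcal/mol; the shift with the change of medium is -3.6 kcal/mol. Among the steps counted for the class, 32 in all, eight of ten shifts lie from -3.6 kcal/mol to -2.4 kcal/mol, around a median of -3.1 kcal/mol; this step, itself counted, lies at the lower edge of that span. Where a further step of this class comes in, the estimate of the barrier in the conductor-like model of acetonitrile is the value in the gas phase less 3.1 kcal/mol, plus or minus 0.7 kcal/mol, the span's greatest distance from the median; the margin is as wide as the shift scatters in the class and says nothing of a model's accuracy. Taking this step as the case, 15.4 kcal/mol less 3.1 kcal/mol is 12.3 kcal/mol, and the calculation in the conductor-like model of acetonitrile has 11.8 kcal/mol; the two lie 0.5 kcal/mol apart, inside the margin; had nothing been taken off, 3.6 kcal/mol would lie between the two.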